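What path does the step `FC(F)[CH2:5][OH:8].FC(F)(F)[C:4](c1ccco1)=[O:9]>>FC(F)[CH:5]=[O:8].FC(F)(F)[C@@H:4](c1ccco1)[OH:9]` take, and how high is its barrier?

C5 bears the difluoromethyl group, the oxygen O8 and the hydrogen H5, and H8 sits on O8. C4 bears the trifluoromethyl group, a furan ring and the carbonyl oxygen O9. As drawn, from left to right, this step is an uncatalysed transfer of two hydrogens from an alcohol to a carbonyl group. H5-C4 and H8-O9 form, while H5-C5 and O8-H8 break. C5-O8 rises to a double bond, and C4-O9 drops to a single bond.

The forecaster argued that the fluorines of the difluoromethyl group would hinder the departure of H5 as a hydride from C5, and that they would make the hydroxyl hydrogen more acidic. The forecaster reasoned that the trifluoromethyl group would make C4 an excellent hydride acceptor. The forecaster concluded that a deactivated donor would keep the barrier up in the absence of any catalyst. The forecaster thought that H8 would already lie close to O9 in the complex of the two partners. The proton should therefore move first, so that H8-O9 would change before H5-C4. The forecaster pictured a path in two stages through a single saddle point. The forecaster expected that saddle point to be central.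

Two conventions apply from here on. Energies are given in electronic energy at B3LYP-D3(BJ)/def2-SVP in the gas phase and a barrier is counted from the complex of the two partners, unless something else is named. By bond order is meant the Wiberg bond order in the IAO basis.

The atoms to watch are H5 and H8: 1% into the stretch of the path in which the bonds change, the electronic energy at B3LYP-D3(BJ)/def2-SVP in the gas phase stands at 14.2 kcal/mol above the complex of the two partners; H5-C4 is 1.91 Å long (bond order 0.05), H8-O9 is 1.63 Å long (0.11), H5-C5 is 1.10 Å long (0.88), O8-H8 is 0.98 Å long (0.76).

Where does the transition state lie? The transition state is reached at 46% of the stretch of the path in which the bonds change. The blind forecast that the transition state would be central holds: early or late is judged here by the bond orders: on average the four forming and breaking bonds have come 53% of their way at the transition state (early under 40%, late over 60%), which makes it central; the place on the way, in per cent of the stretch, is a second measure.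

How high is this saddle point? The calculation gives a barrier of 39.6 kcal/mol in electronic energy above the complex of the two partners at ωB97M-V/def2-TZVP//B3LYP-D3(BJ)/def2-SVP in the gas phase, beside a barrier of 35.0 kcal/mol in electronic energy above the complex of the two partners at B3LYP-D3(BJ)/def2-SVP in the gas phase. The blind forecast of 33.0 kcal/mol for the barrier in electronic energy above the complex of the two partners at B3LYP-D3(BJ)/def2-SVP in the gas phase proved 2.0 kcal/mol too low, which counts as a hit.

Do H8-O9 and H5-C4 change together or one after the other? The blind forecast that H8-O9 would change before H5-C4 along the path does not hold: along the path H8-O9 and H5-C4 change together. H8-O9 is half changed at 44% of the stretch of the path in which the bonds change, and H5-C4 is half changed at 47% of that stretch. O8-H8 is half changed at 44% of that stretch, and H5-C5 is half changed at 46% of that stretch. Around H8, at the transition state, H8-O9 and O8-H8 are about equally far along. Around H5, at the transition state, H5-C5 and H5-C4 are about equally far along. On the shape of the path, the blind forecast that the path would run in two stages does not hold: the path has a single stage.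

Next comes the pair H5-C4 and H8-O9: 95% into the stretch of the path in which the bonds change, the electronic energy at B3LYP-D3(BJ)/def2-SVP in the gas phase stands at 21.5 kcal/mol above the complex of the two partners; H5-C4 is 1.11 Å long (bond order 0.83), H8-O9 is 0.98 Å long (0.77), H5-C5 is 1.80 Å long (0.07), O8-H8 is 1.70 Å long (0.09). At 95% of that stretch the path is not yet at its end: the energy there lies 12.6 kcal/mol above the minimum at the product end of the path. In the calculation the step has an 8.9 kcal/mol reaction energy in electronic energy between the minima at the two ends of the path at B3LYP-D3(BJ)/def2-SVP in the gas phase.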